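What can be read off before any energy is named? The step as drawn is `CC(=O)O/[CH:5]=[CH:2]/[CH2:1][O:4][C:9](C(F)(F)F)=[NH:7]>>CC(=O)O[C@H:5]([CH:2]=[CH2:1])[NH:7][C:9](C(F)(F)F)=[O:4]`. C5 carries the acetoxy group and is joined to C2 by a double bond. C1 is a methylene end bound to O4. C9 carries the trifluoromethyl group and O4, and a double bond joins it to N7, which bears one hydrogen.

The step drawn here, read from left to right, is a [3,3]-sigmatropic rearrangement of an allylic imidate to an amide (the Overman type).

What has to change for the right side to arise from the left? N7-C5 forms and O4-C1 breaks. C9-O4 rises to a double bond and C1-C2 rises to a double bond. N7-C9 drops to a single bond and C2-C5 drops to a single bond. What shape does the saddle point take? In the optimised structure the reacting atoms form a ring of six atoms, a chair.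

Any energy needs its conditions stated. The level is B3LYP-D3(BJ)/def2-SVP in the gas phase, the energies are given in electronic energy and a barrier is counted from the reactant at its lowest located minimum, unless something else is named. The saddle point and the minima on both sides were optimised at this level, and every other level named below is a single point on those structures. Three questions stay open: how high is the barrier at each level, what is the reaction energy there, and how large is the shift against the geometry's own level?

Start where the structures were found. The calculation finds a barrier of 28.4 kcal/mol in electronic energy above the reactant at its lowest located minimum at B3LYP-D3(BJ)/def2-SVP in the gas phase. Beside it stands a reaction energy of -18.0 kcal/mol in electronic energy between the reactant and the product, each at its lowest located minimum at B3LYP-D3(BJ)/def2-SVP in the gas phase.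

What happens if only the basis set is exchanged, as in B3LYP-D3(BJ)/6-31G(d)? This step then has a barrier of 27.4 kcal/mol in electronic energy above the reactant at its lowest located minimum at B3LYP-D3(BJ)/6-31G(d)//B3LYP-D3(BJ)/def2-SVP in the gas phase. With it comes a reaction energy of -16.9 kcal/mol in electronic energy between the reactant and the product, each at its lowest located minimum at B3LYP-D3(BJ)/6-31G(d)//B3LYP-D3(BJ)/def2-SVP in the gas phase. In electronic energy in the gas phase, the change from B3LYP-D3(BJ)/def2-SVP to B3LYP-D3(BJ)/6-31G(d)//B3LYP-D3(BJ)/def2-SVP moves the barrier, counted from the reactant at its lowest located minimum, by 1.0 kcal/mol: the two values count as about the same.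

What does B3LYP/6-31G(d) give? For this step the answer is a barrier of 30.7 kcal/mol in electronic energy above the reactant at its lowest located minimum at B3LYP/6-31G(d)//B3LYP-D3(BJ)/def2-SVP in the gas phase. The product side comes out as a reaction energy of -15.5 kcal/mol in electronic energy between the reactant and the product, each at its lowest located minimum at B3LYP/6-31G(d)//B3LYP-D3(BJ)/def2-SVP in the gas phase. In electronic energy in the gas phase, the change from B3LYP-D3(BJ)/def2-SVP to B3LYP/6-31G(d)//B3LYP-D3(BJ)/def2-SVP raises the barrier, counted from the reactant at its lowest located minimum, by 2.3 kcal/mol.

Another functional has to be tried as well: what of M06-2X/6-31G(d)? The saddle point now carries a barrier of 35.5 kcal/mol in electronic energy above the reactant at its lowest located minimum at M06-2X/6-31G(d)//B3LYP-D3(BJ)/def2-SVP in the gas phase. The product side has a reaction energy of -15.6 kcal/mol in electronic energy between the reactant and the product, each at its lowest located minimum at M06-2X/6-31G(d)//B3LYP-D3(BJ)/def2-SVP in the gas phase. In electronic energy in the gas phase, the change from B3LYP-D3(BJ)/def2-SVP to M06-2X/6-31G(d)//B3LYP-D3(BJ)/def2-SVP raises the barrier, counted from the reactant at its lowest located minimum, by 7.1 kcal/mol.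

And with that functional on the other basis set, M06-2X/def2-TZVP? Here the step shows a barrier of 35.1 kcal/mol in electronic energy above the reactant at its lowest located minimum at M06-2X/def2-TZVP//B3LYP-D3(BJ)/def2-SVP in the gas phase. Next to it stands a reaction energy of -15.1 kcal/mol in electronic energy between the reactant and the product, each at its lowest located minimum at M06-2X/def2-TZVP//B3LYP-D3(BJ)/def2-SVP in the gas phase. In electronic energy in the gas phase, the change from B3LYP-D3(BJ)/def2-SVP to M06-2X/def2-TZVP//B3LYP-D3(BJ)/def2-SVP raises the barrier, counted from the reactant at its lowest located minimum, by 6.7 kcal/mol.

One level remains to be checked, ωB97X-D/def2-TZVP. It assigns the step a barrier of 33.9 kcal/mol in electronic energy above the reactant at its lowest located minimum at ωB97X-D/def2-TZVP//B3LYP-D3(BJ)/def2-SVP in the gas phase. For the product it gives a reaction energy of -17.5 kcal/mol in electronic energy between the reactant and the product, each at its lowest located minimum at ωB97X-D/def2-TZVP//B3LYP-D3(BJ)/def2-SVP in the gas phase. In electronic energy in the gas phase, the change from B3LYP-D3(BJ)/def2-SVP to ωB97X-D/def2-TZVP//B3LYP-D3(BJ)/def2-SVP raises the barrier, counted from the reactant at its lowest located minimum, by 5.5 kcal/mol.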